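`N/[C:6]([CH:4]=[CH2:7])=[CH:3]\O`

The bonds at stake, C3-C7, C6-C3, C6-C4 and C4-C7, all lie among the labelled carbons of `N/[C:6]([CH:4]=[CH2:7])=[CH:3]\O>>N[C:6]1=[CH:4][CH2:7][CH:3]1O`. In this step, as in every member of its class, a carbon-carbon bond forms, a carbon-carbon single bond becomes a double bond and two carbon-carbon double bonds become single bonds; the members are steps that start from one molecule, all from a public data set and recomputed here. The class takes in which changing bonds share an atom and leaves out all else in a structure; in size the members go up to 10 non-hydrogen atoms. The reactant is an open-chain diene: C7 is a methylene end double-bonded to C4, C4 carries one hydrogen and is joined by a single bond to C6, and C6 is double-bonded to C3. C6 bears an amino group and C3 bears a hydroxyl group and one hydrogen, and these two groups stand on the same side of the C6-C3 double bond. C3 and C7 are the two ends of the four-carbon chain. The new bond C3-C7 forms between these ends; C6-C3 drops to a single bond, C4-C7 drops to a single bond, and C6-C4 rises to a double bond. At the saddle point the reacting atoms form a ring of four atoms. The product is a cyclobutene: its new carbon ring has four members, C3 is now a saturated ring carbon with the hydroxyl group, C7 is a ring methylene, and C6 carries the amino group on the ring double bond. On geometries from B3LYP-D3(BJ)/def2-SVP throughout: electronic energies in the gas phase, with barriers from the minimum at the reactant end of the path. At M06-2X/def2-TZVP this step's barrier is 36.1 kcal/mol, at ωB97M-V/def2-TZVP 35.4 kcal/mol: a move by -0.7 kcal/mol. Over 388 steps of the class, computed alike, that change has a median of -1.5 kcal/mol; its middle eight tenths run from -1.9 kcal/mol to -1.1 kcal/mol: this step lies over the upper end of that span. What carries over to a next step computed alike is the barrier at M06-2X/def2-TZVP plus the class's median, with an allowance of 0.4 kcal/mol, as an estimate of the barrier at ωB97M-V/def2-TZVP: in the class itself that held for eight of ten or more of the steps. Taken as it is, this step's barrier at M06-2X/def2-TZVP misses the one at ωB97M-V/def2-TZVP by 0.7 kcal/mol; the sum with the median, 34.6 kcal/mol, is 0.8 kcal/mol off, outside the allowance; here the barrier at M06-2X/def2-TZVP taken as it is lies nearer than the sum. This step belongs to the 388 steps counted.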